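Take the drawing and nothing else: `C[C:4]#[C:6]C.CC(C)C[S:8][OH:9]>>CC(C)C[S@:8](/[C:6](C)=[CH:4]/C)=[O:9]`. C4 and C6 each carry one methyl group, and the triple bond joins them. S8 carries a branched chain through a methylene group, and it also carries O9, which bears H9. The step drawn here, read from left to right, is a syn addition of a sulfenic acid to an alkyne over five centres, giving the vinyl sulfoxide. Partner A is `C[C:4]#[C:6]C`, which bears C4 and C6, and partner B is `CC(C)C[S:8][OH:9]`, which bears H9, S8 and O9.

Two bonds form, C4-H9 and C6-S8, and one breaks, O9-H9. What has to be known? Is there any intermediate between the two ends? How long are these three bonds at the saddle point, and how far has each come? Does the hydrogen leave O9 and reach C4 as one movement? Which partner gives electrons? How high is the climb, and where does the step end?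

On the first question, the path runs in one stage. The optimised saddle point has C4-H9 at 1.42 Å and C6-S8 at 2.39 Å and O9-H9 at 1.19 Å at the transition state. For the ends of the path, take O9-H9 at 0.98 Å at the reactant end of the path, then C4-H9 at 1.10 Å at the product end of the path and C6-S8 at 1.83 Å.

Lengths alone give no measure of progress, and for that we need a scale: bond orders are Wiberg bond orders in the IAO basis and charges are IAO charges, at B3LYP-D3(BJ)/def2-SVP. On average the three forming and breaking bonds stand at 42% of their change in bond order at the transition state, and the saddle point is central. The hydrogen needs its own look. At the transition state, O9-H9 and C4-H9 are about equally far along, and along the path O9-H9 and C4-H9 change together.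

Now the direction of electron flow. Partner B has given up 0.12 e of charge at the transition state, and partner A has taken up 0.12 e of charge at the transition state. S8 carries a charge of 0.31 e on S8 at the reactant end of the path, then a charge of 0.58 e on S8 at the transition state. Among the frontier orbitals, the gap from the HOMO of partner B to the LUMO of partner A at B3LYP-D3(BJ)/def2-SVP, 7.6 eV, is larger than the gap from the HOMO of partner A to the LUMO of partner B at B3LYP-D3(BJ)/def2-SVP, 6.7 eV.

Before any height can be stated, the terms need fixing: unless the sentence names something else, read every energy as electronic energy at M06-2X/def2-TZVP on geometries from B3LYP-D3(BJ)/def2-SVP in the gas phase and every barrier as measured from the complex of the two partners. The climb comes out as a barrier of 25.4 kcal/mol at M06-2X/def2-TZVP//B3LYP-D3(BJ)/def2-SVP in the gas phase, in electronic energy, above the complex of the two partners. What does bending each partner into shape cost? In the calculation, the electronic distortion energy of partner B at B3LYP-D3(BJ)/def2-SVP in the gas phase, 22.1 kcal/mol, is larger than that of partner A, 20.4 kcal/mol. The step ends with a reaction energy of -16.9 kcal/mol at M06-2X/def2-TZVP//B3LYP-D3(BJ)/def2-SVP in the gas phase, in electronic energy, between the minima at the two ends of the path.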